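In `Fc1ccc([C:3]#[N+:5][N-:1][C:6](C2CC2)=[O:9])cc1>>Fc1ccc(-[c:3]2[o:9][c:6](C3CC3)[n:1][n:5]2)cc1`, C3 carries a fluorophenyl ring and is triple-bonded to N5, which bears the formal positive charge. N1, joined to N5, bears the formal negative charge. Next to N1 stands C6, which holds a cyclopropyl ring and O9. On the right, C3-O9 is a new bond, C3-N5 drops to a double bond, C6-O9 drops to a single bond and N1-C6 gains double-bond character. The product holds a five-membered ring.

The step drawn here, read from left to right, is a ring closure of an N-acyl nitrile imine to a 1,3,4-oxadiazole.

Which number deserves the name of barrier for this closure? One saddle point can be quoted in several ways, and a convention has to come in. Unless something else is named, barriers are counted from the reactant at its lowest located minimum and given in electronic energy, in the gas phase, at ωB97M-V/def2-TZVP//B3LYP-D3(BJ)/def2-SVP. On that count the closure faces a 6.0 kcal/mol barrier at ωB97M-V/def2-TZVP//B3LYP-D3(BJ)/def2-SVP in the gas phase, in electronic energy, above the reactant at its lowest located minimum.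

What happens once the vibrations of the molecule enter? With zero-point energy the closure shows a 5.6 kcal/mol barrier at ωB97M-V/def2-TZVP//B3LYP-D3(BJ)/def2-SVP in the gas phase, in electronic energy with zero-point energy, above the reactant at its lowest located minimum. Enthalpy brings a 5.0 kcal/mol barrier at ωB97M-V/def2-TZVP//B3LYP-D3(BJ)/def2-SVP in the gas phase, in enthalpy, above the reactant at its lowest located minimum.

And free energy? The harmonic treatment comes to a 6.7 kcal/mol barrier at ωB97M-V/def2-TZVP//B3LYP-D3(BJ)/def2-SVP in the gas phase, in free energy (harmonic, 1 atm), above the reactant at its lowest located minimum. With the low modes treated after Grimme, the closure shows a 6.3 kcal/mol barrier at ωB97M-V/def2-TZVP//B3LYP-D3(BJ)/def2-SVP in the gas phase, in free energy (low modes after Grimme, 1 atm), above the reactant at its lowest located minimum.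

Does the standard state change these figures? The standard state of a free energy is the reference concentration of each dissolved species, the amount per volume at which its free energy is quoted. On the concentration reference, the harmonic treatment comes to a 6.7 kcal/mol barrier at ωB97M-V/def2-TZVP//B3LYP-D3(BJ)/def2-SVP in the gas phase, in free energy (harmonic, 1 M), above the reactant at its lowest located minimum. The treatment after Grimme comes to a 6.3 kcal/mol barrier at ωB97M-V/def2-TZVP//B3LYP-D3(BJ)/def2-SVP in the gas phase, in free energy (low modes after Grimme, 1 M), above the reactant at its lowest located minimum.

What do other levels make of the same geometries? In the calculation, level after level on the same structures (the saddle point and the minima on both sides, from B3LYP-D3(BJ)/def2-SVP), the barrier in electronic energy above the reactant at its lowest located minimum in the gas phase reads 7.2 kcal/mol at B3LYP-D3(BJ)/def2-SVP, 6.8 kcal/mol at B3LYP/6-31G(d), 7.7 kcal/mol at M06-2X/6-31G(d), 7.2 kcal/mol at ωB97X-D/6-311+G(d,p) and 6.0 kcal/mol at ωB97M-V/def2-TZVP. Set against the level of the geometries themselves, from B3LYP-D3(BJ)/def2-SVP to B3LYP/6-31G(d)//B3LYP-D3(BJ)/def2-SVP the barrier, counted from the reactant at its lowest located minimum, moves by 0.4 kcal/mol: the two values count as about the same; both barriers are in electronic energy in the gas phase. Likewise, from B3LYP-D3(BJ)/def2-SVP to M06-2X/6-31G(d)//B3LYP-D3(BJ)/def2-SVP the barrier, counted from the reactant at its lowest located minimum, moves by 0.5 kcal/mol: the two values count as about the same; both barriers are in electronic energy in the gas phase. And from B3LYP-D3(BJ)/def2-SVP to ωB97X-D/6-311+G(d,p)//B3LYP-D3(BJ)/def2-SVP the barrier, counted from the reactant at its lowest located minimum, moves by 0.0 kcal/mol: the two values count as about the same; both barriers are in electronic energy in the gas phase.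

What does a surrounding continuum do to the saddle point's height? Here the barrier, counted from the reactant at its lowest located minimum, rises by 1.1 kcal/mol on the way from the gas phase into a conductor-like polarizable continuum model of toluene, at B3LYP-D3(BJ)/def2-SVP, in electronic energy. Likewise the barrier, counted from the reactant at its lowest located minimum, rises by 1.3 kcal/mol on the way from the gas phase into the SMD (solvation model based on density) continuum model of toluene, at B3LYP-D3(BJ)/def2-SVP, in electronic energy. Then the barrier, counted from the reactant at its lowest located minimum, rises by 2.0 kcal/mol on the way from the gas phase into a conductor-like polarizable continuum model of acetonitrile, at B3LYP-D3(BJ)/def2-SVP, in electronic energy. And the barrier, counted from the reactant at its lowest located minimum, rises by 1.9 kcal/mol on the way from the gas phase into the SMD (solvation model based on density) continuum model of acetonitrile, at B3LYP-D3(BJ)/def2-SVP, in electronic energy.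

Where does the step lead? The closure carries a -31.9 kcal/mol reaction energy at B3LYP-D3(BJ)/def2-SVP in the gas phase, in electronic energy, between the minima at the two ends of the path. It carries a -41.0 kcal/mol reaction energy at ωB97M-V/def2-TZVP//B3LYP-D3(BJ)/def2-SVP in the gas phase, in electronic energy, between the minima at the two ends of the path.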